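In the step `C[CH2:7][S:8][S@:3](c1ccccc1Cl)=[O:9]>>C[CH:7]=[S:8].Clc1ccccc1[S:3][OH:9]`, H7-O9 forms, H7-C7 breaks and S8-S3 breaks. As drawn, from left to right, this step is a syn elimination of a thiosulfinate over five centres, giving a thiocarbonyl compound and a sulfenic acid. In the reactant `C[CH2:7][S:8][S@:3](c1ccccc1Cl)=[O:9]`, C7 carries a methyl group and is joined to S8, S8 is joined to S3, and S3 holds O9 and a benzene ring with a chlorine atom on the carbon next to the one bonded to S3. H7 starts on C7 and ends on O9, at the other end of the sequence C7, S8, S3, O9. The products are the thiocarbonyl compound `C[CH:7]=[S:8]` and the sulfenic acid `[OH:9][S:3]c1ccccc1Cl`. C7-S8 rises to a double bond, and S3-O9 drops to a single bond. At the saddle point the reacting atoms form a ring of five atoms. That saddle point and the minima on both sides were optimised at B3LYP-D3(BJ)/def2-SVP in the gas phase; every further level named below is a single point on those structures. How high does the saddle point stand above the reactant, what separates the products from the reactant, and how far do these two numbers differ from one level to another?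

Unless something else is named, an energy here is an electronic energy at B3LYP-D3(BJ)/def2-SVP in the gas phase and a barrier is counted from the reactant at its lowest located minimum. The calculation assigns the step a barrier that comes to 17.4 kcal/mol in electronic energy above the reactant at its lowest located minimum at B3LYP-D3(BJ)/def2-SVP in the gas phase. From reactant to products, the step has a reaction energy that comes to 14.6 kcal/mol in electronic energy between the separate, relaxed molecules of the two sides at B3LYP-D3(BJ)/def2-SVP in the gas phase. What do the single points make of the same two quantities?

B3LYP/6-31G(d) comes first in the series. This single point gives the step a barrier that comes to 20.0 kcal/mol in electronic energy above the reactant at its lowest located minimum at B3LYP/6-31G(d)//B3LYP-D3(BJ)/def2-SVP in the gas phase. From reactant to products, it has a reaction energy that comes to 8.5 kcal/mol in electronic energy between the separate, relaxed molecules of the two sides at B3LYP/6-31G(d)//B3LYP-D3(BJ)/def2-SVP in the gas phase. Going from B3LYP-D3(BJ)/def2-SVP to B3LYP/6-31G(d)//B3LYP-D3(BJ)/def2-SVP, in electronic energy in the gas phase, raises the barrier, counted from the reactant at its lowest located minimum, by 2.6 kcal/mol.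

The next two levels share one functional on two basis sets, M06-2X/6-31G(d) and then M06-2X/6-311+G(d,p). The first of this pair assigns the step a barrier that comes to 22.2 kcal/mol in electronic energy above the reactant at its lowest located minimum at M06-2X/6-31G(d)//B3LYP-D3(BJ)/def2-SVP in the gas phase. From reactant to products, it has a reaction energy that comes to 11.9 kcal/mol in electronic energy between the separate, relaxed molecules of the two sides at M06-2X/6-31G(d)//B3LYP-D3(BJ)/def2-SVP in the gas phase. Going from B3LYP-D3(BJ)/def2-SVP to M06-2X/6-31G(d)//B3LYP-D3(BJ)/def2-SVP, in electronic energy in the gas phase, raises the barrier, counted from the reactant at its lowest located minimum, by 4.8 kcal/mol. The second of the pair assigns the step a barrier that comes to 21.1 kcal/mol in electronic energy above the reactant at its lowest located minimum at M06-2X/6-311+G(d,p)//B3LYP-D3(BJ)/def2-SVP in the gas phase. From reactant to products, it has a reaction energy that comes to 8.5 kcal/mol in electronic energy between the separate, relaxed molecules of the two sides at M06-2X/6-311+G(d,p)//B3LYP-D3(BJ)/def2-SVP in the gas phase. Going from B3LYP-D3(BJ)/def2-SVP to M06-2X/6-311+G(d,p)//B3LYP-D3(BJ)/def2-SVP, in electronic energy in the gas phase, raises the barrier, counted from the reactant at its lowest located minimum, by 3.7 kcal/mol.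

A further functional with a further basis set closes the series: ωB97M-V/def2-TZVP. This last single point assigns the step a barrier that comes to 28.2 kcal/mol in electronic energy above the reactant at its lowest located minimum at ωB97M-V/def2-TZVP//B3LYP-D3(BJ)/def2-SVP in the gas phase. From reactant to products, it has a reaction energy that comes to 18.7 kcal/mol in electronic energy between the separate, relaxed molecules of the two sides at ωB97M-V/def2-TZVP//B3LYP-D3(BJ)/def2-SVP in the gas phase. Going from B3LYP-D3(BJ)/def2-SVP to ωB97M-V/def2-TZVP//B3LYP-D3(BJ)/def2-SVP, in electronic energy in the gas phase, raises the barrier, counted from the reactant at its lowest located minimum, by 10.8 kcal/mol.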